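`[CH3:8][OH:7].FC(F)(F)[C:6](c1ccccc1Cl)=[O:4]>>[CH2:8]=[O:7].FC(F)(F)[C@H:6](c1ccccc1Cl)[OH:4]`

`[CH3:8][OH:7].FC(F)[C:6](C(F)(F)F)=[O:4]>>[CH2:8]=[O:7].FC(F)[C@@H:6](C(F)(F)F)[OH:4]`

The two reactions drawn here belong to one class: read from left to right, each is an uncatalysed transfer of two hydrogens from an alcohol to a carbonyl group.

The single change between the two structures is the group on C6. The 2-chlorophenyl member has a benzene ring there, with a chlorine on the ring carbon next to the point of attachment. The difluoromethyl member has a carbon bearing two fluorines and one hydrogen. Either way, the varied group is bonded straight to C6, which is one of the reacting atoms, and C6 is an atom that gains a bond to the former H8.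

In both members, C6 is the carbonyl carbon of a ketone, double-bonded to O4, and it also carries a trifluoromethyl group. The partner in both is methanol, with C8 as its carbon and O7 as its oxygen. H8 is one of the three hydrogens on C8, and H7 is the hydrogen on O7.

Two bonds form and two break, the same ones in both members. H8-C6 forms and H7-O4 forms, while H8-C8 breaks and O7-H7 breaks. C6-O4 drops to a single bond, and C8-O7 rises to a double bond.

Methanol ends as formaldehyde. The ketone ends as a secondary alcohol, with the trifluoromethyl group and the varied group still on C6, which now carries four different groups.

Both members' barriers are counted from the separated molecules; the level and the medium stay the same throughout: B3LYP-D3(BJ)/def2-SVP, in the gas phase; which barrier is the lower is said only for gaps over 1.0 kcal/mol; both kinds of energy rest on the geometries computed at B3LYP-D3(BJ)/def2-SVP, and the harmonic frequencies are computed there too; a free energy here means 298.15 K and an ideal gas at 1 atm for every molecule; from two separated molecules a barrier in free energy also counts the free motion that is lost when the two move as one at the saddle point, which the electronic energy leaves out.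

The 2-chlorophenyl member comes to a barrier of 16.4 kcal/mol in electronic energy, the difluoromethyl member to one of 13.4 kcal/mol; between the two lies a gap of 3.0 kcal/mol, the difluoromethyl member being the lower.

In free energy, the 2-chlorophenyl member has a barrier of 25.7 kcal/mol and the difluoromethyl member one of 22.8 kcal/mol: the difluoromethyl member has the lower barrier, by 2.9 kcal/mol.

The 2-chlorophenyl member's barrier moves by +9.3 kcal/mol from electronic energy to free energy, the difluoromethyl member's by +9.4 kcal/mol; the gap between the two, counted as the difluoromethyl member's barrier less the 2-chlorophenyl member's, changes from -3.0 kcal/mol to -2.9 kcal/mol, by 0.1 kcal/mol.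

Across 257 counted pairs of 234 reactions in this class, 9.8 kcal/mol is the median size of a barrier's move and 0.5 kcal/mol that of a gap's; eight of ten gaps move by 0.9 kcal/mol or less; of the 139 pairs whose gap is called in electronic energy, the order in free energy is the same in 113, the reverse in none and too close to call in 26; the class's count takes in this pair too.

With a further pair of the class in view, what the gap is in electronic energy serves as the estimate in free energy, and eight of ten stay within 0.9 kcal/mol of that; a barrier by itself moves by 9.8 kcal/mol in the median, at least twice as far as a gap (0.5 kcal/mol); none of these numbers says how accurate the harmonic treatment is.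

Here the gap moves by 0.1 kcal/mol, which is within the allowance of 0.9 kcal/mol; and the order stands: the lower barrier is the difluoromethyl member's in electronic energy and in free energy.

How often such an estimate holds was counted on some computed cases of the class; for further cases it may hold less often.

Outside that comparison, on the same geometries, the more reliable ωB97M-V/def2-TZVP gives electronic barriers of 25.9 kcal/mol for the 2-chlorophenyl member and 23.5 kcal/mol for the difluoromethyl member.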